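`OC[C:7]#[C:9][CH2:4][OH:3]`

Student: In these propargylic alcohols the hydroxyl group moves from one end of the propargyl unit to the other; what does changing the group on C7 do to the barrier, and which other quantity goes along with it?

Start with the ring in which everything happens. The reacting atoms are O3, C4, C9 and C7, and at the transition state they form a ring of four atoms. Take the hydroxymethyl member as the model and read its equation, `OC[C:7]#[C:9][CH2:4][OH:3]>>OC[C:7](=[C:9]=[CH2:4])[OH:3]`. In the reactant, O3 sits on the methylene carbon C4, C4 is joined to C9, and C9 holds the triple bond to C7. Going to the product, O3-C7 forms and O3-C4 breaks. The triple bond C9-C7 drops to a double bond, and C4-C9 rises to a double bond. What was an alkyne with a hydroxyl group next to it is now an allene, with C4 as a free methylene end and with O3 on C7. The hydrogen on O3 stays on O3 throughout, as the drawn structures show.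

All five members share this skeleton. What differs is the group on C7, which means that the varied position is bonded directly to the carbon that takes up the oxygen, at the corner of the ring opposite C4. The reactants are `OC[C:7]#[C:9][CH2:4][OH:3]` for hydroxymethyl, `[OH:3][CH2:4][C:9]#[C:7][C@H]1CN1` for aziridin-2-yl, `O=C[C:7]#[C:9][CH2:4][OH:3]` for formyl, `O=CC[C:7]#[C:9][CH2:4][OH:3]` for 2-oxoethyl and `N#C[C:7]#[C:9][CH2:4][OH:3]` for cyano. You can group them by the atom that touches C7. In the hydroxymethyl, aziridin-2-yl and 2-oxoethyl members that atom is a saturated carbon: a methylene carbon bearing a hydroxyl group, a carbon of a three-membered ring with nitrogen in it, and a methylene carbon that keeps the aldehyde one atom away. In the formyl and cyano members the atom on C7 is itself multiply bonded, to oxygen in one case and to nitrogen in the other, and this multiple bond stands right next to the alkyne.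

How high is the climb through this ring, and how does it vary with the group? For every energy that comes now, the level is ωB97M-V/def2-TZVP//B3LYP-D3(BJ)/def2-SVP in the gas phase and the energies are given in electronic energy, unless something else is named; a barrier is counted from the minimum at the reactant end of the path. Going through the members as neighbours, the barrier in electronic energy above the minimum at the reactant end of the path at ωB97M-V/def2-TZVP//B3LYP-D3(BJ)/def2-SVP in the gas phase for the hydroxymethyl member, 65.8 kcal/mol, and that for the aziridin-2-yl member, 66.7 kcal/mol, are about the same. For the next pair, the barrier in electronic energy above the minimum at the reactant end of the path at ωB97M-V/def2-TZVP//B3LYP-D3(BJ)/def2-SVP in the gas phase for the aziridin-2-yl member, 66.7 kcal/mol, is higher than that for the formyl member, 65.2 kcal/mol. Moving the aldehyde one methylene away from C7 gives the next comparison: the barrier in electronic energy above the minimum at the reactant end of the path at ωB97M-V/def2-TZVP//B3LYP-D3(BJ)/def2-SVP in the gas phase for the formyl member, 65.2 kcal/mol, is lower than that for the 2-oxoethyl member, 66.5 kcal/mol. For the last pair, the barrier in electronic energy above the minimum at the reactant end of the path at ωB97M-V/def2-TZVP//B3LYP-D3(BJ)/def2-SVP in the gas phase for the cyano member, 68.4 kcal/mol, is higher than that for the 2-oxoethyl member, 66.5 kcal/mol. Across the whole set the calculation finds a range of 3.2 kcal/mol between the lowest and the highest value of the barrier in electronic energy above the minimum at the reactant end of the path at ωB97M-V/def2-TZVP//B3LYP-D3(BJ)/def2-SVP in the gas phase in the series.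

Now the question that you really asked: which other quantity changes along with this? Take one at a time, and begin with the transition state itself. Where on the path does it lie? Here the transition state is central in all five members. For charges and bond orders, the charges are IAO charges and the bond orders are of Wiberg's kind, in the IAO basis, at B3LYP-D3(BJ)/def2-SVP. How far have the two bonds to oxygen come? In the model case, O3-C7 has covered 58% of the way to its product bond order at the transition state of the hydroxymethyl member, and O3-C4 has covered 41% of the way to its product bond order. At the other saddle point worth a look, O3-C7 has covered 59% of the way to its product bond order at the transition state of the cyano member, and O3-C4 has covered 37% of the way to its product bond order.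

What about the oxygen that migrates? Its charge comes out as follows, in rising order of the charge on O3 at the transition state: the 2-oxoethyl member, -0.48 e, and the aziridin-2-yl member, -0.48 e, and the formyl member, -0.46 e, and the hydroxymethyl member, -0.46 e, about the same; the cyano member, -0.43 e.

And the carbon that carries the varied group? Where a multiple bond stands next to the alkyne, the computed structures show a charge of 0.06 e on C7 at the transition state of the formyl member and a charge of 0.06 e on C7 at the transition state of the cyano member. Where a saturated carbon takes that place, the values are a charge of 0.08 e on C7 at the transition state of the hydroxymethyl member, a charge of 0.09 e on C7 at the transition state of the aziridin-2-yl member and a charge of 0.10 e on C7 at the transition state of the 2-oxoethyl member. Does the charge on C7 go along with the barrier?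

Among the five members, in two of the four pairs that differ in both, the lower barrier in electronic energy above the minimum at the reactant end of the path at ωB97M-V/def2-TZVP//B3LYP-D3(BJ)/def2-SVP in the gas phase goes with the less positive charge on C7 at the transition state, in the other two with the more positive: the two do not go one way together; in two further pairs the barrier differs though that charge does not.

Leave the saddle point now and look at the two ends of the path, the alkyne and the allene. The computed values read, in rising order of the reaction energy in electronic energy between the minima at the two ends of the path at ωB97M-V/def2-TZVP//B3LYP-D3(BJ)/def2-SVP in the gas phase: the hydroxymethyl member, -6.3 kcal/mol; the 2-oxoethyl member, -5.2 kcal/mol, and the formyl member, -4.3 kcal/mol, about the same; the aziridin-2-yl member, -2.7 kcal/mol; the cyano member, -1.5 kcal/mol. Does the reaction energy go along with the barrier here?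

Among the five members, in every pair that differs in both, the lower barrier in electronic energy above the minimum at the reactant end of the path at ωB97M-V/def2-TZVP//B3LYP-D3(BJ)/def2-SVP in the gas phase goes with the lower reaction energy between the minima at the two ends of the path; in one further pair the barrier differs though the reaction energy does not.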